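In the reaction `O=c1o[cH:6][cH:4][cH:3][cH:1]1.CC(=O)/[CH:9]=[CH:8]/C(F)(F)F>>CC(=O)[C@H:9]1[C@@H:1]2C(=O)O[C@@H:6]([CH:4]=[CH:3]2)[C@@H:8]1C(F)(F)F`, each new bond joins two carbons with different neighbours. In the six-membered ring, C1 sits next to the ring carbonyl carbon and C6 is bonded to the ring oxygen, while C3 and C4 complete the ring between them. On the open-chain partner, C9 carries the acetyl group and C8 carries the trifluoromethyl group.

The step drawn here, read from left to right, is a Diels-Alder reaction of a 2-pyrone with an alkene.

Two bonds form, C1-C9 and C6-C8. Among the drawn changes, C9-C8, C1-C3 and C4-C6 drop to single bonds and C3-C4 rises to a double bond. In the drawn product, C1 and C6 are linked by three bridges: the ester unit, the pair C3 and C4, and the pair C9 and C8.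

From these structures alone, a forecaster mistook C6 for the more electron-rich end of the ring, which in this 2-pyrone is C1. It reasoned that the ketone and the inductive pull of the trifluoromethyl group would make C8 the more electrophilic alkene carbon. The forecaster concluded that C6-C8 would change before C1-C9. It pictured a single transition state and a path in one stage. The forecaster expected the transition state to be central. The forecaster expected the partial loss of the ring's stabilisation to raise the barrier, and it reasoned that the strong polarisation of the partners would lower it.

The discussion now turns to the calculated path, taken from the reactant end. Barriers are counted from the complex of the two partners; unless something else is named they are given in electronic energy, in the gas phase, at B3LYP-D3(BJ)/def2-SVP. The bond orders are of Wiberg's kind, in the IAO basis and the charges are IAO charges.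

Where does the transition state lie? The transition state lies at 48% of the stretch of the path in which the bonds change. For the two new bonds C1-C9 and C6-C8, at 48% of the stretch of the path in which the bonds change the electronic energy at B3LYP-D3(BJ)/def2-SVP in the gas phase is 21.5 kcal/mol above the complex of the two partners, with C1-C9 at 2.34 Å (bond order 0.31), C6-C8 at 2.09 Å (0.44).

How high is the climb to this saddle point? The calculation arrives at a barrier in electronic energy above the complex of the two partners at ωB97M-V/def2-TZVP//B3LYP-D3(BJ)/def2-SVP in the gas phase that comes to 23.9 kcal/mol. Beside it stands a barrier in electronic energy above the complex of the two partners at B3LYP-D3(BJ)/def2-SVP in the gas phase that comes to 21.5 kcal/mol. The blind forecast of 20.0 kcal/mol for the barrier in electronic energy above the complex of the two partners at B3LYP-D3(BJ)/def2-SVP in the gas phase lies 1.5 kcal/mol under the calculated value and counts as a hit.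

On the placing of the saddle point, the blind forecast that the transition state would be central does not hold: judged by how far the bond changes have come, the transition state is early.

Do C1-C9 and C6-C8 change together or one after the other? The forecast that C6-C8 would change before C1-C9 along the path has the numbers leaning in its favour: they put C6-C8 ahead, though not by enough on every measure for a firm call.

As to the form of the path, the forecast that the path would run in one stage holds: along the path the bonds change in one stage.

Then, for C1-C9 and C6-C8, at 96% of the stretch of the path in which the bonds change the electronic energy at B3LYP-D3(BJ)/def2-SVP in the gas phase is 6.1 kcal/mol below the complex of the two partners, with C1-C9 at 1.77 Å (bond order 0.83), C6-C8 at 1.59 Å (0.93).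

At 96% of that stretch the path is not yet at its end: the energy there lies 10.7 kcal/mol above the minimum at the product end of the path. The step has a reaction energy in electronic energy between the minima at the two ends of the path at B3LYP-D3(BJ)/def2-SVP in the gas phase that comes to -16.8 kcal/mol. B3LYP-D3(BJ)/def2-SVP puts this step's reaction energy too high: on the same geometries ωB97M-V/def2-TZVP gives -24.0 kcal/mol.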